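Two bonds have to be made in `COc1ccc([C:6]#[N+:3][CH2-:9])cc1.CO[CH:5]=[CH2:2]>>COc1ccc([C:6]2=[N:3][CH2:9][CH2:2][C@@H:5]2OC)cc1`: C6-C5 and C9-C2. Nothing is severed outright, and C5-C2 drops to a single bond. As drawn, from left to right, this step is a 1,3-dipolar cycloaddition of a nitrile ylide to an alkene. One molecule, `[CH2-:9][N+:3]#[C:6]c1ccc(OC)cc1`, has a chain of three reacting atoms, C6, N3 and C9. As drawn, C6 is triple-bonded to N3 and bears a para-methoxyphenyl ring, N3 carries a positive formal charge, and C9 is a methylene end with a negative formal charge. The other molecule, `[CH2:2]=[CH:5]OC`, is methyl vinyl ether. Its double bond runs between C5 and C2; C5 bears a methoxy group and one hydrogen, and C2 is a terminal methylene carbon with two hydrogens. The pairing as drawn joins the aryl-bearing C6 to the methoxy-bearing C5, and the methylene carbon C9 to the methylene carbon C2. New in `COc1ccc([C:6]2=[N:3][CH2:9][CH2:2][C@@H:5]2OC)cc1` is a five-membered ring of C6, N3, C9, C2 and C5, with a double bond between C6 and N3 in place of the triple bond, and both formal charges are gone. C6 now bears the aryl ring and two ring neighbours, C5 has become a stereocentre with its methoxy group and one hydrogen, and C9 and C2 are adjacent ring methylene carbons. On geometries from B3LYP-D3(BJ)/def2-SVP throughout: electronic energies in the gas phase, with barriers from the separated molecules. This step's barrier is 6.1 kcal/mol at B3LYP-D3(BJ)/def2-SVP and 8.6 kcal/mol at B3LYP-D3(BJ)/def2-TZVP: it moves by +2.5 kcal/mol. In its class 250 steps are computed alike, median move +1.9 kcal/mol; eight of ten moves range from +1.4 kcal/mol to +2.6 kcal/mol: this step lies inside that span. An estimate for a next step of the class computed alike: its barrier at B3LYP-D3(BJ)/def2-SVP and the class's median on top, 0.7 kcal/mol either way, for the barrier at B3LYP-D3(BJ)/def2-TZVP; eight of ten or more of the counted steps bear that out. Taken as it is, this step's barrier at B3LYP-D3(BJ)/def2-SVP misses the one at B3LYP-D3(BJ)/def2-TZVP by 2.5 kcal/mol; the class's median added gives a sum of 8.0 kcal/mol, 0.6 kcal/mol away: within the allowance. This step is itself among the 250 steps counted.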